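Two new bonds to make in `C[C:8](C#N)=[N+:2]=[N-:5].C[C:6](C)=[N:9]C(F)(F)F>>C[C@@:8]1(C#N)[N:2]=[N:5][N:9](C(F)(F)F)[C:6]1(C)C`: C8-C6 forms and N5-N9 forms. C8-N2 drops to a single bond. C6-N9 drops to a single bond as well. Reading the drawing: C8 carries a methyl group and the cyano group, C6 carries two methyl groups, and N9 carries the trifluoromethyl group. In the product, C8, N2, N5, N9 and C6 make up one ring of five atoms. At the transition state the reacting atoms form a ring of five atoms.

As drawn, from left to right, this step is a 1,3-dipolar cycloaddition of a diazo compound to an imine.

What do I need to pin down here? How high is the saddle point above the two molecules? What happens to that height as I go from one kind of energy to the next? And where does the step end?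

For these notes, barriers are counted from the separated molecules; unless something else is named they are given in electronic energy, in the gas phase, at ωB97M-V/def2-TZVP//B3LYP-D3(BJ)/def2-SVP. The calculation puts the saddle point at a barrier of 20.5 kcal/mol in electronic energy above the separated molecules at ωB97M-V/def2-TZVP//B3LYP-D3(BJ)/def2-SVP in the gas phase.

Next I go through the kinds of energy one at a time. Zero-point energy is the thing to put in now, and the climb comes out as a barrier of 22.1 kcal/mol in electronic energy with zero-point energy above the separated molecules at ωB97M-V/def2-TZVP//B3LYP-D3(BJ)/def2-SVP in the gas phase. Going from electronic energy to electronic energy with zero-point energy at B3LYP-D3(BJ)/def2-SVP in the gas phase raises the barrier, counted from the separated molecules, by 1.6 kcal/mol.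

On to enthalpy, where the saddle point stands at a barrier of 20.9 kcal/mol in enthalpy above the separated molecules at ωB97M-V/def2-TZVP//B3LYP-D3(BJ)/def2-SVP in the gas phase. Going from electronic energy to enthalpy at B3LYP-D3(BJ)/def2-SVP in the gas phase moves the barrier, counted from the separated molecules, by 0.4 kcal/mol, which counts as about the same.

Free energy comes next, and the harmonic treatment yields a barrier of 37.3 kcal/mol in free energy (harmonic, 1 atm) above the separated molecules at ωB97M-V/def2-TZVP//B3LYP-D3(BJ)/def2-SVP in the gas phase. Going from electronic energy to free energy (harmonic, 1 atm) at B3LYP-D3(BJ)/def2-SVP in the gas phase raises the barrier, counted from the separated molecules, by 16.8 kcal/mol.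

Swapping the treatment of the low modes leaves me with a barrier of 37.3 kcal/mol in free energy (low modes after Grimme, 1 atm) above the separated molecules at ωB97M-V/def2-TZVP//B3LYP-D3(BJ)/def2-SVP in the gas phase. Going from electronic energy to free energy (low modes after Grimme, 1 atm) at B3LYP-D3(BJ)/def2-SVP in the gas phase raises the barrier, counted from the separated molecules, by 16.8 kcal/mol.

The standard state of a dissolved species is the fixed concentration at which its free energy is counted, in place of a fixed gas pressure.

On that scale the harmonic treatment comes to a barrier of 35.4 kcal/mol in free energy (harmonic, 1 M) above the separated molecules at ωB97M-V/def2-TZVP//B3LYP-D3(BJ)/def2-SVP in the gas phase. Going from electronic energy to free energy (harmonic, 1 M) at B3LYP-D3(BJ)/def2-SVP in the gas phase raises the barrier, counted from the separated molecules, by 14.9 kcal/mol. With the low modes swapped again, I note a barrier of 35.4 kcal/mol in free energy (low modes after Grimme, 1 M) above the separated molecules at ωB97M-V/def2-TZVP//B3LYP-D3(BJ)/def2-SVP in the gas phase. Going from electronic energy to free energy (low modes after Grimme, 1 M) at B3LYP-D3(BJ)/def2-SVP in the gas phase raises the barrier, counted from the separated molecules, by 14.9 kcal/mol.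

Now the other end of the path, the ring `CC1(C)N(C(F)(F)F)N=N[C@@]1(C)C#N`. The path shows a reaction energy of -2.1 kcal/mol in electronic energy between the minima at the two ends of the path at B3LYP-D3(BJ)/def2-SVP in the gas phase. The step has a reaction energy of -7.7 kcal/mol in electronic energy between the minima at the two ends of the path at ωB97M-V/def2-TZVP//B3LYP-D3(BJ)/def2-SVP in the gas phase.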